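Which way round does this azide add to this alkene, and how high is the barrier each way?

Let us begin with what the drawings tell us, before any energy comes in. The azide is `C=C[N:1]=[N+:9]=[N-:2]`. Its chain has three nitrogens: N1 carries a vinyl group, N9 stands in the middle, and N2 at the far end carries no group at all. The alkene is `C/[CH:4]=[CH:8]/C1CCC1`. Its double bond joins C4 and C8, drawn trans. C4 carries a methyl group and C8 carries a cyclobutyl group, and each of the two carbons also bears one hydrogen.

Now look at the ends that can meet. N1 and N2 are the reacting ends of the azide, C4 and C8 the reacting ends of the alkene, and there are exactly two ways to pair them.

Path 1 is `C=C[N:1]=[N+:9]=[N-:2].C/[CH:4]=[CH:8]/C1CCC1>>C=C[N:1]1[N:9]=[N:2][C@@H:8](C2CCC2)[C@@H:4]1C`. Here N1-C4 forms and N2-C8 forms. The methyl-bearing carbon ends up bonded to the vinyl-bearing nitrogen, and the cyclobutyl-bearing carbon ends up bonded to the bare end nitrogen. Path 2 is `C=C[N:1]=[N+:9]=[N-:2].C/[CH:4]=[CH:8]/C1CCC1>>C=C[N:1]1[N:9]=[N:2][C@@H:4](C)[C@@H:8]1C1CCC1`. Here N1-C8 forms and N2-C4 forms. The cyclobutyl-bearing carbon now sits next to N1, and the methyl-bearing carbon sits next to N2.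

Each product has a ring of five atoms: N1, N9, N2 and the two alkene carbons. On both paths C4-C8 drops to a single bond and N1-N9 drops to a single bond. The two paths differ in one thing: which alkene carbon meets which end of the azide.

What might one expect from the structures alone? The forecaster reasoned that methyl and cyclobutyl would be alkyl donors of similar strength. It thought that the two alkene carbons would be nearly equivalent electronically. It reasoned that the asymmetry of the azide could not pick a partner on electronic grounds alone. The forecaster judged that only the size of the groups would remain. It argued that the alkene substituent next to N1 would run into the vinyl group. The forecaster thought that the cyclobutyl group would be considerably larger than the methyl group. The forecaster expected that path 1 would have the lower barrier, and that a cyclobutyl group beside bare N2 would cost less than one beside the vinyl group.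

Now the barriers. Unless the sentence names something else, read every energy as electronic energy at ωB97M-V/def2-TZVP on geometries from B3LYP-D3(BJ)/def2-SVP in the gas phase and every barrier as measured from the separated molecules. The blind forecast that path 1 would have the lower barrier does not hold: the barrier in electronic energy above the separated molecules at ωB97M-V/def2-TZVP//B3LYP-D3(BJ)/def2-SVP in the gas phase on path 2, 19.7 kcal/mol, and that on path 1, 20.3 kcal/mol, are about the same.

Next, look inside the two transition states. Each has the reacting atoms in a ring of five, and the two new bonds are what we can follow there. A bond order is the measure we use for them, and the bond orders are of Wiberg's kind, in the IAO basis, at B3LYP-D3(BJ)/def2-SVP.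

Look at path 1 on its own. N1-C4 has made 31% of its change in bond order at the transition state of path 1, and N2-C8 has made 37% of its change in bond order.

Now path 2. N1-C8 has made 30% of its change in bond order at the transition state of path 2, and N2-C4 has made 38% of its change in bond order.

Set the two side by side. The two paths are about the same in the mean share of their change in bond order that the two forming bonds have made and the synchronicity, all at the transition state. The transition state is early in both paths.

Now the gap between the two barriers. The barrier in electronic energy above the separated molecules at ωB97M-V/def2-TZVP//B3LYP-D3(BJ)/def2-SVP in the gas phase of path 1 and that of path 2 lie 0.6 kcal/mol apart, which counts as about the same. On your question of which way round, path 2 and path 1 lie too close to name a winner.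

The ring products come next, and the reaction energy in electronic energy between the separate, relaxed molecules of the two sides at ωB97M-V/def2-TZVP//B3LYP-D3(BJ)/def2-SVP in the gas phase on path 2, -34.0 kcal/mol, and that on path 1, -34.9 kcal/mol, are about the same. Return to the barriers once more, this time at the level of the geometries, where the barrier in electronic energy above the separated molecules at B3LYP-D3(BJ)/def2-SVP in the gas phase on path 2, 12.9 kcal/mol, and that on path 1, 13.5 kcal/mol, are about the same.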